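Here is the step on the board: `C[Si](C)(C)C[C@H:4]1[CH:9]=[CH:7][C:5]1=O>>C[Si](C)(C)C/[CH:4]=[CH:9]/[CH:7]=[C:5]=O`. One bond has to break, C5-C4, and no bond forms. The four-membered ring holds C4, C9, C7 and C5. C5 bears the carbonyl oxygen, C4 bears a hydrogen and the trimethylsilylmethyl group, and C7 and C9 share the ring's double bond. The substituted carbon is therefore one end of the breaking bond, and the carbonyl carbon is the other. Reading across to the open chain, C9-C4 rises to a double bond, C5-C7 rises to a double bond, and C7-C9 drops to a single bond.

The step drawn here, read from left to right, is an electrocyclic ring opening of a cyclobutenone to a vinylketene.

Let us write our questions beside the drawing. How far has C5-C4 stretched at the saddle point? Do the three neighbouring bonds keep pace with it? Does charge collect at either end of the breaking bond? How high is the climb, and where does the step end?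

We begin with the closed ring, whose optimised structure has C5-C4 measuring 1.57 Å at the reactant end of the path. Along the path we then meet C5-C4 measuring 2.08 Å at the transition state.

To speak of progress, we need a scale: the bond orders are of Wiberg's kind, in the IAO basis and the charges are IAO charges, at B3LYP-D3(BJ)/def2-SVP. The breaking bond stands at a bond order of 0.46 for C5-C4 at the transition state, and C5-C4 has made 54% of its change in bond order. The calculation gives the ring's other bonds a bond order of 1.33 for C5-C7, a bond order of 1.30 for C9-C4 and a bond order of 1.46 for C7-C9.

Now we look at the two ends of the breaking bond. On the carbonyl side we find 0.37 e on C5 at the reactant end of the path, and then 0.36 e on C5 at the transition state. On the substituted side we find -0.14 e on C4 at the reactant end of the path, and then -0.19 e on C4 at the transition state.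

Where does this place the structure along the path? The saddle point is central, and the path runs in one stage.

For the heights, we fix our convention: the level here is B3LYP-D3(BJ)/def2-TZVP//B3LYP-D3(BJ)/def2-SVP in the gas phase and the kind of energy electronic energy, save where another is named; a barrier is measured from the minimum at the reactant end of the path. The climb comes out as a 21.3 kcal/mol barrier at B3LYP-D3(BJ)/def2-TZVP//B3LYP-D3(BJ)/def2-SVP in the gas phase, in electronic energy, above the minimum at the reactant end of the path. The open chain closes the step with a reaction energy of -7.7 kcal/mol at B3LYP-D3(BJ)/def2-TZVP//B3LYP-D3(BJ)/def2-SVP in the gas phase, in electronic energy, between the minima at the two ends of the path.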